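`O=[N+]([O-])/[CH:8]=[CH:7]/[CH:2]=[CH2:9].O=[N+]([O-])[C:5]#[C:4]C(F)(F)F>>O=[N+]([O-])[C@@H:8]1[CH:7]=[CH:2][CH2:9][C:5]([N+](=O)[O-])=[C:4]1C(F)(F)F`

`CC/[CH:8]=[CH:7]/[CH:2]=[CH2:9].O=[N+]([O-])[C:5]#[C:4]C(F)(F)F>>CC[C@@H:8]1[CH:7]=[CH:2][CH2:9][C:5]([N+](=O)[O-])=[C:4]1C(F)(F)F`

Each of the two reactions drawn here, read from left to right, is a Diels-Alder reaction with an alkyne as the dienophile.

The single change between the two structures is the group on C8: a nitro group in the nitro member, an ethyl group in the ethyl member. C8 gains a bond in the reaction, and the changed group sits directly on this reacting atom. In each member the diene is an open chain of four carbons, C9, C2, C7 and C8, with the double bonds C9-C2 and C7-C8 joined by the single bond C2-C7. C9 is an unsubstituted methylene end. The partner in both members is one alkyne with the triple bond C5-C4; C5 carries a nitro group and C4 a trifluoromethyl group. Two bonds form, C9-C5 and C8-C4, and no bond breaks. C9-C2 drops to a single bond. C7-C8 drops to a single bond. C2-C7 rises to a double bond, and the triple bond C5-C4 becomes a double bond. The product of each member is a six-membered carbon ring made up of C8, C7, C2, C9, C5 and C4, in which C9 is a methylene group. C8 is drawn as a stereocentre holding a hydrogen and the changed group, and it is bonded to C4, which keeps its trifluoromethyl group. The nitro member's product carries two nitro groups, on C8 and C5; the ethyl member's product carries one nitro group, on C5, and the ethyl group on C8.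

The barriers are given in electronic energy, all of them at B3LYP-D3(BJ)/def2-SVP; two barriers that lie 1.0 kcal/mol or less apart count as too close to call; either member's barrier starts from the separated molecules; one set of geometries, from the gas phase, serves both media. In the gas phase the barrier is 8.5 kcal/mol for the nitro member and 2.5 kcal/mol for the ethyl member: the ethyl member has the lower barrier, by 6.0 kcal/mol. For the nitro member the barrier in a conductor-like polarizable continuum model of toluene is 8.1 kcal/mol, for the ethyl member it is 2.1 kcal/mol; between the two lies a gap of 6.0 kcal/mol, the ethyl member being the lower. With the change of medium the nitro member's barrier moves by -0.4 kcal/mol and the ethyl member's by -0.4 kcal/mol; the gap, the ethyl member's barrier less the nitro member's, stays at -6.0 kcal/mol: unchanged to the tenth. With 95 pairs of 130 reactions of this class counted, barriers move by 0.5 kcal/mol in the median, gaps by 0.2 kcal/mol, each taken without its sign; in eight of ten pairs the gap moves by 0.4 kcal/mol at most; among the 60 pairs with a called gap in the gas phase the order is the same in the conductor-like model of toluene for 58, the other way round for none and too close to call for 2; this pair is one of those counted. When a further pair of the class is taken up, the gap in the conductor-like model of toluene is estimated as the gap in the gas phase, plus or minus 0.4 kcal/mol in eight cases of ten; the barriers themselves move at least twice as far: 0.5 kcal/mol in the median against 0.2 kcal/mol; what is counted is what the change of medium does to a pair's gap, not the error of the continuum model. Worked on this pair: a move of 0.0 kcal/mol, within the allowance of 0.4 kcal/mol; the ethyl member has the lower barrier in the gas phase and in the conductor-like model of toluene alike: the order holds.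

How often such an estimate holds was counted on some computed cases of the class; for further cases it may hold less often.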